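Start with the drawing: `C/[N+:4]([O-:5])=[CH:2]/C1CC1.C[C:6]#[C:9]C(F)F>>C[N:4]1[O:5][C:6](C)=[C:9](C(F)F)[C@H:2]1C1CC1`. In the nitrone, N4 carries a methyl group and a formal plus charge, and O5 carries the formal minus charge. C2, double-bonded to N4, holds a hydrogen and a cyclopropyl group. In the alkyne, C6 carries a methyl group and C9 a difluoromethyl group, so the two ends of the triple bond differ.

Two bonds form, C2-C9 and O5-C6. This pairing places the carbon with the difluoromethyl group next to the carbon with the cyclopropyl group, and it puts the methyl-bearing carbon on oxygen. C2-N4 drops to a single bond, and C9-C6 ends up as a double bond in the product, inside a five-membered ring made of N4, O5, C6, C9 and C2. The step drawn here, read from left to right, is a 1,3-dipolar cycloaddition of a nitrone to an alkyne.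

The saddle point, where the reacting atoms form a ring of five atoms, and the minima on both sides were optimised at B3LYP-D3(BJ)/def2-SVP. Every other level here is a single point on those geometries. A barrier in a paper is always a barrier at some level, so a chemist reading one wants to see the spread for this saddle point. How high is the climb, how much energy comes out over the step, and how far do these numbers differ from level to level?

Unless something else is named, an energy here is an electronic energy at B3LYP-D3(BJ)/def2-SVP in the gas phase and a barrier is counted from the complex of the two partners. On that footing, the step has a barrier that comes to 16.7 kcal/mol above the complex of the two partners, in electronic energy at B3LYP-D3(BJ)/def2-SVP in the gas phase. The same path comes with a reaction energy that comes to -40.6 kcal/mol between the minima at the two ends of the path, in electronic energy at B3LYP-D3(BJ)/def2-SVP in the gas phase.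

Next comes a fresh calculation on the same structures. What does the nitrone and alkyne pair face there? The calculation has a barrier that comes to 19.2 kcal/mol above the complex of the two partners, in electronic energy at M06-2X/def2-TZVP//B3LYP-D3(BJ)/def2-SVP in the gas phase. With B3LYP-D3(BJ)/def2-SVP as the reference, M06-2X/def2-TZVP//B3LYP-D3(BJ)/def2-SVP gives a barrier, counted from the complex of the two partners, that is 2.5 kcal/mol higher, in electronic energy in the gas phase. The step as a whole comes with a reaction energy that comes to -42.1 kcal/mol between the minima at the two ends of the path, in electronic energy at M06-2X/def2-TZVP//B3LYP-D3(BJ)/def2-SVP in the gas phase.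

One more calculation remains, again on the same structures. Here the step has a barrier that comes to 17.7 kcal/mol above the complex of the two partners, in electronic energy at ωB97M-V/def2-TZVP//B3LYP-D3(BJ)/def2-SVP in the gas phase. With B3LYP-D3(BJ)/def2-SVP as the reference, ωB97M-V/def2-TZVP//B3LYP-D3(BJ)/def2-SVP moves the barrier, counted from the complex of the two partners, by no more than 1.0 kcal/mol, in electronic energy in the gas phase: the two values count as about the same. For the path from end to end, the calculation lists a reaction energy that comes to -45.2 kcal/mol between the minima at the two ends of the path, in electronic energy at ωB97M-V/def2-TZVP//B3LYP-D3(BJ)/def2-SVP in the gas phase.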